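A: Here is the structure: `c1cc([C@H:7]([CH2:3][C:1](=[O:5])[N:2]2[CH2:6]COC[CH2:4]2)CO)ccc1-c1ccccc1`

B: Walk me along it, starting from the hydroxyl end.

A: The hydroxyl group sits on a methylene, and that methylene joins C7, which also carries a biphenyl group. From C7 the chain steps to the methylene C3 and on to the carbonyl carbon C1, which holds O5. C1 is bonded to N2, a member of a morpholine ring, and the ring carbons C4 and C6 flank N2.

B: And what moves?

A: The moving part is C1-N2. No bond forms or breaks: this is a rotation about the bond from carbon to nitrogen in a tertiary amide.

B: Who supplied the numbers?

A: OrbMol v2 (a neural network potential) provided energies and structures. Before we read them, tell me the forecast.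

B: The forecaster saw the drawing, the kind of step and a note on the starting form, and no number. It reasoned that turning the partial double bond between C1 and N2 broke the overlap of the nitrogen lone pair with the carbonyl, and it took that loss as the bulk of the barrier, working from an ordinary open-chain dialkyl amide. It judged that the methylene C3 crowded the starting form against the ring carbon on its side, trimming the barrier, and that the ring ether oxygen made the nitrogen a slightly poorer donor, while the ring's readiness to pucker at the nitrogen helped a little. It thought the hydroxyl group, reached through C7, donated a hydrogen bond to O5 that weakened at the saddle point and added to the barrier. It saw the ring as symmetric, with C4 and C6 equivalent, which made the end the start with the ring flipped; only small mismatches with the chiral side chain set them apart, and it gave the start a small edge. At the transition state it pictured the bond losing its double character as the nitrogen pyramidalised, and it stretched the axis accordingly.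

A: Now the calculation. The scale is gas-phase electronic energy, from the starting form. The turn crosses an 18.3 kcal/mol barrier. The path was followed from one starting conformer.

B: How do the minima compare?

A: The second minimum sits 1.5 kcal/mol above the first. The path also carries a return barrier of 16.8 kcal/mol.

B: Which atoms trade places beside the oxygen?

A: The side of O5 is held by C4 at the start and by C6 at the end. At the saddle point the torsion angle O5-C1-N2-C4 comes to 66°; it is about 0° at the start and about 175° at the end. At the transition state the torsion O5-C1-N2-C6 comes to -60°; it is about -170° at the start and about -5° at the end. At the saddle point C4 and C6 straddle the carbonyl plane and lean toward O5.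

B: What happens on the axis itself?

A: At the transition state C1-N2 reads 1.44 Å; it is 1.36 Å at the start and 1.36 Å at the end. The angle sum at N2 is 359° at the start, about 335° in the transition state and 360° at the end. C1-O5 stands at 1.21 Å at the saddle, against 1.22 Å at the start and 1.22 Å at the end. C1-C3 runs from 1.52 Å through 1.51 Å at the saddle to 1.52 Å.

B: What else moves along the way?

A: The torsion angle O5-C1-C3-C7 reads 13° in the transition state, against about 70° at the start and about 15° at the end. A turn about C1-C3 comes with the motion.

B: Is there another route for this bond?

A: Only one of the two ways over the top was computed.

B: What stands behind the numbers?

A: OrbMol v2 approximates ωB97M-V/def2-TZVPD.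

B: How did the forecast fare?

A: The guess of 15.5 kcal/mol for the barrier proved 2.8 kcal/mol too low. On the end minus the start the forecaster named 0.3 kcal/mol, which is 1.2 kcal/mol too low. On the axis at the saddle point the forecaster named 1.45 Å, which is 0.01 Å too long.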